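The forecaster's first thought, on seeing a peracid next to a ring double bond, would be an oxygen transfer in which the terminal peroxide oxygen goes to both carbons while the proton moves across to the carbonyl oxygen. Let us put the structures on the board: `O=C1C=CC(=O)[CH:7]=[C:9]1F.C[C:6](=[O:3])[O:1][OH:2]>>O=C1C=CC(=O)[C@H:7]2[C@:9]1(F)[O:2]2.C[C:6]([OH:3])=[O:1]`. To fix names, partner A is `O=C1C=CC(=O)[C:9](F)=[CH:7]1`, which bears C7 and C9, and partner B is `C[C:6](=[O:3])[O:1][OH:2]`, which bears O1, O2, O3, C6 and H2.

What must happen can be read from the drawing. C9-O2 forms and C7-O2 forms, which closes the three-membered ring of the product. O2-O1 breaks, O2-H2 breaks, and H2-O3 forms, so the second product is the acid `CC(=O)O`. C9 carries the fluorine, C7 carries a hydrogen, and each of them is joined to a ring carbonyl carbon.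

Now the forecast. The forecaster reasoned that the two ring carbonyl groups and the fluorine drain the double bond of electron density. It reasoned that the peracid oxygen attacks as an electrophile, so the barrier should come out well above that of a simple alkene. The forecaster thought that the fluorine lone pairs push some density toward C7, so that O2 would approach C7 closely and the contact to C9 would stay long. It reasoned that a deactivated alkene would shift the saddle point toward the product side, so H2 should already stand fairly close to O3 while still shared with O2. The forecaster concluded that partly made carbon-oxygen bonds and an advanced proton shuttle would give a central transition state.

We turn to the optimised saddle point and begin with the two contacts from O2 to the ring. For these, C9-O2 at the transition state, 1.86 Å, is shorter than C7-O2, 2.11 Å. On the fluorinated carbon, then, the blind forecast of 2.25 Å for C9-O2 at the transition state was 0.39 Å too long. At the other end of the path the epoxide shows a C9-O2 distance of 1.39 Å at the product end of the path and a C7-O2 distance of 1.45 Å.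

Next we look at the proton. Here H2-O3 at the transition state, 1.45 Å, is longer than O2-H2, 1.06 Å. The blind forecast of 1.40 Å for H2-O3 at the transition state was 0.05 Å too short, which counts as a hit. The peroxide bond starts with an O2-O1 distance of 1.43 Å at the reactant end of the path, and the saddle point has an O2-O1 distance of 1.86 Å at the transition state.

How far has each bond come? One convention is needed: charges are IAO charges and bond orders are Wiberg bond orders in the IAO basis, at B3LYP-D3(BJ)/def2-SVP. For the peroxide bond, O2-O1 stands at 50% of its change in bond order at the transition state, and for the bond to the fluorinated carbon, C9-O2 stands at 43% of its change in bond order. Its neighbour comes next: C7-O2 stands at 34% of its change in bond order. On the proton side, H2-O3 stands at 24% of its change in bond order and O2-H2 stands at 23% of its change in bond order. We also note that at the transition state, H2-O3 is less advanced than O2-O1, and that along the path H2-O3 and O2-H2 change together. Over the whole set, on average the several forming and breaking bonds stand at 35% of their change in bond order at the transition state. Regarding the place of the saddle point on the path, the blind forecast that the transition state would be central does not hold: this is an early transition state.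

Which way does charge flow between the two molecules? The calculation finds that partner A has given up 0.25 e of charge at the transition state. On the orbital side, the gap from the HOMO of partner A to the LUMO of partner B at B3LYP-D3(BJ)/def2-SVP, 7.4 eV, is larger than the gap from the HOMO of partner B to the LUMO of partner A at B3LYP-D3(BJ)/def2-SVP, 3.9 eV.

Now we need energies, and the convention for them: barriers are counted from the separated molecules; unless something else is named they are given in electronic energy, in the gas phase, at ωB97M-V/def2-TZVP//B3LYP-D3(BJ)/def2-SVP. What does it cost to bring each molecule into shape? We find that the electronic distortion energy of partner A at B3LYP-D3(BJ)/def2-SVP in the gas phase, 3.0 kcal/mol, is smaller than that of partner B, 31.3 kcal/mol. Set against this cost is an electronic interaction energy of -16.9 kcal/mol between the two distorted partners at the transition state at B3LYP-D3(BJ)/def2-SVP in the gas phase. A continuum can be switched on as well: going from the gas phase to the SMD (solvation model based on density) continuum model of acetonitrile at B3LYP-D3(BJ)/def2-SVP, in electronic energy, raises the barrier, counted from the separated molecules, by 1.3 kcal/mol. The step as a whole has a reaction energy of -46.3 kcal/mol in electronic energy between the separate, relaxed molecules of the two sides at ωB97M-V/def2-TZVP//B3LYP-D3(BJ)/def2-SVP in the gas phase.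

How high is the climb, and how does it depend on the functional? On one fixed geometry we have a barrier of 21.2 kcal/mol in electronic energy above the separated molecules at B3LYP/6-31G(d)//B3LYP-D3(BJ)/def2-SVP in the gas phase. Another functional yields a barrier of 34.6 kcal/mol in electronic energy above the separated molecules at M06-2X/def2-TZVP//B3LYP-D3(BJ)/def2-SVP in the gas phase. Our reference value is a barrier of 30.4 kcal/mol in electronic energy above the separated molecules at ωB97M-V/def2-TZVP//B3LYP-D3(BJ)/def2-SVP in the gas phase. Against that number, the blind forecast of 28.0 kcal/mol for the barrier in electronic energy above the separated molecules at ωB97M-V/def2-TZVP//B3LYP-D3(BJ)/def2-SVP in the gas phase was 2.4 kcal/mol too low.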